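`C[C@H:5]1[CH:3]=[C:9](C(F)F)[CH2:1][S:6]1(=O)=O>>C/[CH:5]=[CH:3]/[C:9](C(F)F)=[CH2:1].O=[S:6]=O`

`C[C@H:5]1[CH:3]=[C:9](C2CCC2)[CH2:1][S:6]1(=O)=O>>C/[CH:5]=[CH:3]/[C:9](C1CCC1)=[CH2:1].O=[S:6]=O`

The pair shown is made of two reactions of a single class: each time, from left to right as drawn, a cheletropic loss of sulfur dioxide from a 3-sulfolene to a diene.

The single change between the two structures is the group on C9: a difluoromethyl group in the difluoromethyl member, a cyclobutyl group in the cyclobutyl member. On the left-hand side of each reaction stands one molecule, a five-membered ring of C5, C3, C9, C1 and S6, with a double bond between C3 and C9 and with S6 carrying two oxygen atoms. On the right-hand side stand two molecules: sulfur dioxide, which holds S6, and an open chain in which C1, C9, C3 and C5 are joined in that sequence. In both members, C5-S6 breaks and C1-S6 breaks, so the ring is open on the right-hand side. C5-C3 rises to a double bond, C9-C1 rises to a double bond, and C3-C9 drops to a single bond. The stereocentre at C5 on the left-hand side is gone on the right-hand side, where C5 is one end of a double bond drawn trans. The varied group sits on an atom whose bonds change: C9 is an end of both C3-C9 and C9-C1. On the left-hand side, C9 is bonded to neither S6 nor C5; on the right-hand side, it is an inner carbon of the diene.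

Which member has the lower, that is the more negative, reaction energy is said only for differences above 1.0 kcal/mol; what is compared throughout is the electronic reaction energy in the gas phase; either member's reaction energy is a difference between the separate, relaxed molecules of the two sides: right-hand side less left-hand side; structures are not part of the comparison: reactants and products are those optimised at B3LYP-D3(BJ)/def2-SVP for both levels. The difluoromethyl member has a reaction energy of 7.9 kcal/mol at B3LYP-D3(BJ)/def2-SVP, the cyclobutyl member one of 10.0 kcal/mol; the difference comes to 2.1 kcal/mol, and the lower value belongs to the difluoromethyl member. Taken at ωB97M-V/def2-TZVP, the reaction energy is 16.7 kcal/mol in the difluoromethyl member's case and 18.8 kcal/mol in the cyclobutyl member's: a difference of 2.1 kcal/mol, and the difluoromethyl member lies lower. The difference, the cyclobutyl member's reaction energy less the difluoromethyl member's, is itself a reaction energy: that of a formal exchange, the cyclobutyl member's reaction run forwards and the difluoromethyl member's run backwards. The step from B3LYP-D3(BJ)/def2-SVP to ωB97M-V/def2-TZVP changes the reaction energy of the difluoromethyl member by +8.8 kcal/mol and that of the cyclobutyl member by +8.8 kcal/mol; the difference is +2.1 kcal/mol both times: unchanged to the tenth. For 438 counted pairs from 294 reactions of the class, a reaction energy shifts by 9.0 kcal/mol in the median, a difference by 0.7 kcal/mol (sizes only); eight in ten differences change by 1.4 kcal/mol at most; a lower member is named at B3LYP-D3(BJ)/def2-SVP in 330 pairs; at ωB97M-V/def2-TZVP that member stays lower in 295, gives way in none, and the call is too close in 35; this pair was itself counted for the class. For one more pair from the class, no correction is applied: the difference at B3LYP-D3(BJ)/def2-SVP is taken over at ωB97M-V/def2-TZVP, and eight times out of ten that misses by 1.4 kcal/mol or less; of the 330 ranked pairs the ranking survives in 295; a difference changes by 0.7 kcal/mol in the median, a reaction energy on its own shifts by 9.0 kcal/mol: at least twice as much; the accuracy of either level is not what these counts test. The rule holds exactly here: the difference is the same to the tenth at both settings; at B3LYP-D3(BJ)/def2-SVP as at ωB97M-V/def2-TZVP, the lower reaction energy belongs to the difluoromethyl member.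

How often such an estimate holds was counted on some computed cases of the class; for further cases it may hold less often.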